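Notes for later, reading the groups off the drawing: `CC/[CH:8]=[N+:7](/C)[O-:5].CC[C:6](C)=[CH2:2]>>CC[C@H:8]1[N:7](C)[O:5][CH2:2][C@@:6]1(C)CC`. C8 carries an ethyl group and a hydrogen and has a double bond to N7. N7 carries a methyl group and O5, which bears the negative charge. On the other molecule, C6 carries a methyl group and an ethyl group, while C2 is a plain methylene end.

The step drawn here, read from left to right, is a 1,3-dipolar cycloaddition of a nitrone to an alkene.

The new bonds are C8-C6 and O5-C2, and these close a five-membered ring of C8, N7, O5, C2 and C6. C8-N7 drops to a single bond, and C6-C2 drops to a single bond.

From the structures one would expect C8-C6 to be the costly join, since it would build a quaternary centre directly beside a tertiary one. The forecaster thought a mild electronic bias would also run against this orientation. The forecaster expected the barrier to sit above that of a plain nitrone adding to a terminal alkene. On the energy of the whole step, the forecaster reasoned that two pi bonds would be traded for two sigma bonds, with a penalty for closing the ring. The forecaster expected a downhill value, damped by the two neighbouring centres with their ethyl groups.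

Time for numbers: energies are given in electronic energy at ωB97M-V/def2-TZVP//B3LYP-D3(BJ)/def2-SVP in the gas phase and a barrier is counted from the separated molecules, unless something else is named. For the climb to the saddle point, the calculation gives a 21.7 kcal/mol barrier at ωB97M-V/def2-TZVP//B3LYP-D3(BJ)/def2-SVP in the gas phase, in electronic energy, above the separated molecules.

The blind forecast of 21.0 kcal/mol for the barrier in electronic energy above the separated molecules at ωB97M-V/def2-TZVP//B3LYP-D3(BJ)/def2-SVP in the gas phase lies 0.7 kcal/mol under the calculated value and counts as a hit.

Now the same geometries with other levels. With the saddle point and the minima on both sides kept as optimised at B3LYP-D3(BJ)/def2-SVP, the barrier in electronic energy above the separated molecules in the gas phase comes to 15.9 kcal/mol at B3LYP-D3(BJ)/def2-SVP, 21.6 kcal/mol at B3LYP-D3(BJ)/def2-TZVP, 15.1 kcal/mol at PBE0-D3(BJ)/def2-SVP, 21.1 kcal/mol at ωB97X-D/6-311+G(d,p) and 21.7 kcal/mol at ωB97M-V/def2-TZVP. Going through the shifts one at a time, in electronic energy in the gas phase, the change from B3LYP-D3(BJ)/def2-SVP to B3LYP-D3(BJ)/def2-TZVP//B3LYP-D3(BJ)/def2-SVP raises the barrier, counted from the separated molecules, by 5.7 kcal/mol. Next, in electronic energy in the gas phase, the change from B3LYP-D3(BJ)/def2-SVP to ωB97X-D/6-311+G(d,p)//B3LYP-D3(BJ)/def2-SVP raises the barrier, counted from the separated molecules, by 5.2 kcal/mol. Last, in electronic energy in the gas phase, the change from B3LYP-D3(BJ)/def2-SVP to PBE0-D3(BJ)/def2-SVP//B3LYP-D3(BJ)/def2-SVP moves the barrier, counted from the separated molecules, by 0.8 kcal/mol: the two values count as about the same.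

That leaves where the step leads. The path ends with a reaction energy of -22.4 kcal/mol at ωB97M-V/def2-TZVP//B3LYP-D3(BJ)/def2-SVP in the gas phase, in electronic energy, between the minima at the two ends of the path. The geometry's own level has a reaction energy of -17.0 kcal/mol at B3LYP-D3(BJ)/def2-SVP in the gas phase, in electronic energy, between the minima at the two ends of the path. The calculation also has a reaction energy of -27.5 kcal/mol at ωB97M-V/def2-TZVP//B3LYP-D3(BJ)/def2-SVP in the gas phase, in electronic energy, between the separate, relaxed molecules of the two sides.

The blind forecast of -26.0 kcal/mol for the reaction energy in electronic energy between the separate, relaxed molecules of the two sides at ωB97M-V/def2-TZVP//B3LYP-D3(BJ)/def2-SVP in the gas phase lies 1.5 kcal/mol over the calculated value and counts as a hit.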